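Question: for the loss of methane from `C[CH:7]([CH3:6])[N:1](C)C`, what did a forecast made from the structures alone say about the barrier, the two bonds to H7 and the position of the transition state, and what does the calculation give for each?

The forecaster could see the labelled reaction `C[N:1](C)[CH:7](C)[CH3:6]>>C[N+:1](C)=[C-:7]C.[CH4:6]`, the bonds that change, the level and the medium. It could see no energy, no length and no bond order of the calculation. The drawn structures say this much. C7 carries H7, the methyl carbon C6, a further methyl group and the dimethylamino nitrogen N1. C7-H7 breaks, C7-C6 breaks, and C6-H7 forms, so that methane `[CH4:6]` leaves and `C[C-:7]=[N+:1](C)C` remains. In that product C7 keeps two neighbours and a formal negative charge, while N1 bears a formal positive charge and is drawn with a double bond to C7. Three of the named atoms, C7, C6 and H7, form the ring of the transition state, and the bond to N1 lies outside that ring.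

The forecaster reasoned that two bonds are given up while a single new one is made. It thought that the products should therefore lie above the reactant in energy. Methane extrusions through three centres were expected to cost about as much as cleaving a carbon-carbon bond. The forecaster argued that donation from the lone pair on N1 into C7 would take something off that cost. The forecaster inferred that a transition state on such a climb should look like the products. It pictured H7 as shared between the two carbons. The new bond to C6 was expected to be stretched only somewhat beyond a normal carbon-hydrogen bond, and the old bond to C7 was expected to be the longer of the two.

The geometry comes before the energy. The optimised saddle point has C6-H7 measuring 1.53 Å at the transition state, against C6-H7 measuring 1.10 Å at the product end of the path. The blind forecast of 1.33 Å for C6-H7 at the transition state is 0.20 Å shorter than the calculated value. The bond that H7 leaves starts with C7-H7 measuring 1.10 Å at the reactant end of the path, and the saddle point shows C7-H7 measuring 1.19 Å at the transition state. On this second distance, the forecast of 1.47 Å for C7-H7 is 0.28 Å longer than the calculated value. The carbon-carbon bond goes from C7-C6 measuring 1.54 Å at the reactant end of the path to C7-C6 measuring 2.37 Å at the transition state.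

For the energies, the level is ωB97M-V/def2-TZVP//B3LYP-D3(BJ)/def2-SVP in the gas phase and the energies are given in electronic energy, unless something else is named; a barrier is counted from the minimum at the reactant end of the path. The products are reached with a 45.9 kcal/mol reaction energy in electronic energy between the minima at the two ends of the path at ωB97M-V/def2-TZVP//B3LYP-D3(BJ)/def2-SVP in the gas phase. The calculation finds a barrier in electronic energy above the minimum at the reactant end of the path at ωB97M-V/def2-TZVP//B3LYP-D3(BJ)/def2-SVP in the gas phase that comes to 79.4 kcal/mol. As to the height of the climb, the blind forecast of 83.0 kcal/mol for the barrier in electronic energy above the minimum at the reactant end of the path at ωB97M-V/def2-TZVP//B3LYP-D3(BJ)/def2-SVP in the gas phase lies 3.6 kcal/mol over the calculated value.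

What remains is how far the bonds have come; here bond orders are Wiberg bond orders in the IAO basis and charges are IAO charges, at B3LYP-D3(BJ)/def2-SVP. In the ring, C7-C6 stands at 52% of its change in bond order at the transition state, while C6-H7 stands at 28% of its change in bond order and C7-H7 stands at 29% of its change in bond order. Outside the ring the saddle point has a C7-N1 bond order of 1.35. Over the ring, the three forming and breaking bonds have made 36% of their change in bond order on average. Regarding the place of the saddle point along the path, the blind forecast that the transition state would be late does not hold: the transition state is early.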